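`C[CH:5]=[N+:1]=[N-:7].CC(=O)N[C:8](C)=[CH2:2]`

We begin with the ring of five atoms in which the bonds change: C5, N1, N7, C8 and C2. Here is the step as we draw it on the board: `C[CH:5]=[N+:1]=[N-:7].CC(=O)N[C:8](C)=[CH2:2]>>CC(=O)N[C@@:8]1(C)[N:7]=[N:1][C@H:5](C)[CH2:2]1`. The step drawn here, read from left to right, is a 1,3-dipolar cycloaddition of a diazo compound to an alkene.

Let us read the left side slowly. In the diazo compound C5 carries a methyl group and one hydrogen, and it is joined to N1, which bears a formal positive charge. N1 is joined in turn to the terminal atom N7, which bears a formal negative charge. In the alkene C2 is a methylene end, joined by a double bond to C8, and C8 carries a methyl group and the amide nitrogen.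

Now the right side. Two bonds form, C5-C2 and N7-C8. C5-N1 drops to a single bond. C2-C8 drops to a single bond. N1 and N7 are drawn with a double bond on both sides, and the formal charges are gone. The new ring runs from C5 through N1, N7, C8 and C2 and back to C5. C8 keeps its methyl group and its amide nitrogen, and C5 keeps its methyl group and its hydrogen.

We need two conventions for walking this path. The level is B3LYP-D3(BJ)/def2-SVP in the gas phase, the energies are given in electronic energy and a barrier is counted from the complex of the two partners, unless something else is named. By bond order is meant the Wiberg bond order in the IAO basis, by charge the IAO charge.

With those in hand, we look at the two pairs of atoms, C5 with C2 and N7 with C8. At 24% of the stretch of the path in which the bonds change, the electronic energy at B3LYP-D3(BJ)/def2-SVP in the gas phase is 16.7 kcal/mol above the complex of the two partners, with C5-C2 at 2.32 Å (bond order 0.22), N7-C8 at 2.47 Å (0.15).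

Where does the transition state lie? The transition state is reached at 34% of the stretch of the path in which the bonds change. How high does it stand? The climb comes out as an 18.1 kcal/mol barrier in electronic energy above the complex of the two partners at B3LYP-D3(BJ)/def2-SVP in the gas phase, with a 19.5 kcal/mol barrier in electronic energy above the complex of the two partners at ωB97M-V/def2-TZVP//B3LYP-D3(BJ)/def2-SVP in the gas phase beside it. How far have the two forming bonds come at that point? At the transition state the two forming bonds stand, on average, at 31% of their change in bond order; under 40% counts as early and over 60% as late, so it is early; the per cent of the stretch measures something else, the place on the way. The path runs in one stage.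

Now we look again at the same pairs, C5 with C2 and N7 with C8, the two contacts that close the ring. At 97% of the stretch of the path in which the bonds change, the electronic energy at B3LYP-D3(BJ)/def2-SVP in the gas phase is 21.8 kcal/mol below the complex of the two partners, with C5-C2 at 1.56 Å (bond order 0.97), N7-C8 at 1.70 Å (0.81). The path goes on beyond the point at 97% of that stretch: the energy there is still 5.5 kcal/mol above the minimum at the product end of the path. The calculation gives a -27.3 kcal/mol reaction energy in electronic energy between the minima at the two ends of the path at B3LYP-D3(BJ)/def2-SVP in the gas phase. With the geometries unchanged, a better level, ωB97M-V/def2-TZVP, gives this step a reaction energy of -36.9 kcal/mol.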